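Start with what the two molecules carry. In the first molecule, `Cl[C:7]#[N+:6][N-:3]c1ccccc1`, a chlorine sits on the carbon end C7 and a phenyl ring sits on the nitrogen end N3, with N6 between them. In the second, `CC(=O)O[CH:2]=[CH2:5]`, an acetoxy group is joined through its oxygen to C2, while C5 at the other end of the carbon-carbon double bond is a bare methylene end.

Which atoms can meet? C7 and N3 must each bond to one of the carbons C2 and C5, and there are two ways of pairing them. The names of the paths say what the substituted carbon C2 ends up bonded to. On the substituted carbon at carbon path, `Cl[C:7]#[N+:6][N-:3]c1ccccc1.CC(=O)O[CH:2]=[CH2:5]>>CC(=O)O[C@@H:2]1[C:7](Cl)=[N:6][N:3](c2ccccc2)[CH2:5]1`, C7-C2 and N3-C5 form. On the substituted carbon at nitrogen path, `Cl[C:7]#[N+:6][N-:3]c1ccccc1.CC(=O)O[CH:2]=[CH2:5]>>CC(=O)O[C@@H:2]1[N:3](c2ccccc2)[N:6]=[C:7](Cl)[CH2:5]1`, C7-C5 and N3-C2 form. Each product holds a five-membered ring made of C2, C5, C7 and the two nitrogens, and on either path C2-C5 drops to a single bond and N6-C7 drops from a triple to a double bond.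

From the structures alone, which pairing should have the lower barrier? The forecaster reasoned that the oxygen of the acetoxy group would push electron density onto the double bond unevenly, with C5 taking the larger share and C2 staying the electrophilic carbon. It thought that C7 would be the electrophilic end of the other molecule and that N3 would be the softer, electron-rich end. The natural match would then be C7 with C5 and N3 with C2. The forecaster argued that the other pairing would set two electrophilic carbons against each other, and that this mismatch of polarities would cost energy. The forecaster expected that the substituted carbon at nitrogen path would have the lower barrier, and it guessed a figure for the gap between the two.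

From here on one convention applies: unless something else is named, an energy here is an electronic energy at ωB97M-V/def2-TZVP on geometries from B3LYP-D3(BJ)/def2-SVP in the gas phase and a barrier is counted from the separated molecules. Turning to the two barriers: the blind forecast that the substituted carbon at nitrogen path would have the lower barrier holds: the barrier in electronic energy above the separated molecules at ωB97M-V/def2-TZVP//B3LYP-D3(BJ)/def2-SVP in the gas phase on the substituted carbon at nitrogen path, -0.1 kcal/mol, is lower than that on the substituted carbon at carbon path, 4.2 kcal/mol. The blind forecast of 3.0 kcal/mol for the gap by which the substituted carbon at nitrogen path would lie below the other, both barriers taken in electronic energy above the separated molecules at ωB97M-V/def2-TZVP//B3LYP-D3(BJ)/def2-SVP in the gas phase, came out 1.3 kcal/mol too small, which counts as a hit.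

What do these two barriers mean for the fork? The substituted carbon at nitrogen path is favoured over the substituted carbon at carbon path, of the paths computed. Set side by side, the barrier in electronic energy above the separated molecules at ωB97M-V/def2-TZVP//B3LYP-D3(BJ)/def2-SVP in the gas phase of the substituted carbon at carbon path lies 4.3 kcal/mol above that of the substituted carbon at nitrogen path.

What sets the two saddle points apart? Bond orders and charges can speak to that, and here bond orders are Wiberg bond orders in the IAO basis and charges are IAO charges, at B3LYP-D3(BJ)/def2-SVP. Each transition state holds a ring of five reacting atoms, and the next question is how far the forming bonds have come. The transition state is early in both paths. The mean share of their change in bond order that the two forming bonds have made at the transition state of the substituted carbon at nitrogen path, 16%, is smaller than that at the transition state of the substituted carbon at carbon path, 22%.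

How evenly do the two forming bonds of each path share that change? The synchronicity at the transition state of the substituted carbon at nitrogen path, 0.76, is smaller than that at the transition state of the substituted carbon at carbon path, 0.91.

Then the charges, taken atom by atom. The atom bearing the chlorine comes next: the charge on C7 at the transition state of the substituted carbon at nitrogen path, -0.05 e, and that at the transition state of the substituted carbon at carbon path, -0.07 e, are about the same. The atom bearing the phenyl ring shows its own contrast: the charge on N3 at the transition state of the substituted carbon at carbon path, -0.16 e, is more positive than that at the transition state of the substituted carbon at nitrogen path, -0.19 e.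

The two carbons of the former double bond remain, beginning with the substituted carbon at carbon path, which shows a charge of 0.04 e on C2 at the transition state of the substituted carbon at carbon path and a charge of -0.30 e on C5. The substituted carbon at nitrogen path has a charge of 0.05 e on C2 at the transition state of the substituted carbon at nitrogen path and a charge of -0.32 e on C5.

Now the two products, each with its closed ring. The reaction energy in electronic energy between the separate, relaxed molecules of the two sides at ωB97M-V/def2-TZVP//B3LYP-D3(BJ)/def2-SVP in the gas phase on the substituted carbon at carbon path, -74.1 kcal/mol, is higher than that on the substituted carbon at nitrogen path, -80.7 kcal/mol.

One pair of barriers remains to be read: the barrier in electronic energy above the separated molecules at B3LYP-D3(BJ)/def2-SVP in the gas phase on the substituted carbon at nitrogen path, -5.1 kcal/mol, is lower than that on the substituted carbon at carbon path, 0.2 kcal/mol.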